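`CC(=O)[C:2]#[N+:4][O-:9].C[C:7](C#N)=[CH2:1]`

Five atoms carry the whole change in this step: C2, N4 and O9 of `CC(=O)[C:2]#[N+:4][O-:9]`, and C1 and C7 of `C[C:7](C#N)=[CH2:1]`, which at the saddle point form a ring of five reacting atoms. In the first molecule C2 bears an acetyl group and is drawn with a triple bond to N4, which holds a formal positive charge; O9 holds the negative one. In the second molecule C1 is a methylene end, and C7 carries a methyl group and a cyano group. The product `CC(=O)[C:2]1=[N:4][O:9][C@:7](C)(C#N)[CH2:1]1` shows what must happen. C2-C1 forms and O9-C7 forms. C2-N4 drops to a double bond. C1-C7 drops to a single bond. C7 ends with four different neighbours and is a stereocentre in the product.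

The saddle point and the minima on both sides were optimised at B3LYP-D3(BJ)/def2-SVP in the gas phase; the other levels are single points on these structures. How high is the barrier at the level of the geometries, and what does the reaction energy come to there? As a convention, what follows is electronic energy at B3LYP-D3(BJ)/def2-SVP in the gas phase wherever nothing else is named, with each barrier counted from the separated molecules. The optimised structures yield a barrier in electronic energy above the separated molecules at B3LYP-D3(BJ)/def2-SVP in the gas phase that comes to 4.5 kcal/mol. Across the step they yield a -42.3 kcal/mol reaction energy in electronic energy between the separate, relaxed molecules of the two sides at B3LYP-D3(BJ)/def2-SVP in the gas phase.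

What does the second basis set give with the name of the functional kept? The single points return a barrier in electronic energy above the separated molecules at B3LYP-D3(BJ)/6-31G(d)//B3LYP-D3(BJ)/def2-SVP in the gas phase that comes to 3.3 kcal/mol. Set against the level of the geometries, in electronic energy in the gas phase, the change from B3LYP-D3(BJ)/def2-SVP to B3LYP-D3(BJ)/6-31G(d)//B3LYP-D3(BJ)/def2-SVP lowers the barrier, counted from the separated molecules, by 1.2 kcal/mol. The two sides are separated by a -45.8 kcal/mol reaction energy in electronic energy between the separate, relaxed molecules of the two sides at B3LYP-D3(BJ)/6-31G(d)//B3LYP-D3(BJ)/def2-SVP in the gas phase.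

What does the third level give for the same structures? Its single points return a barrier in electronic energy above the separated molecules at PBE0-D3(BJ)/def2-TZVP//B3LYP-D3(BJ)/def2-SVP in the gas phase that comes to 7.0 kcal/mol. The step as a whole has a -46.4 kcal/mol reaction energy in electronic energy between the separate, relaxed molecules of the two sides at PBE0-D3(BJ)/def2-TZVP//B3LYP-D3(BJ)/def2-SVP in the gas phase. Set against the level of the geometries, in electronic energy in the gas phase, the change from B3LYP-D3(BJ)/def2-SVP to PBE0-D3(BJ)/def2-TZVP//B3LYP-D3(BJ)/def2-SVP raises the barrier, counted from the separated molecules, by 2.4 kcal/mol.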